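How high is the barrier when `CC(C)C[CH2:4][CH2:9][N+:3](C)(C)[O-:6]` comes apart into `C=CCC(C)C` and `CN(C)O`, and what does the transition state look like?

The forecaster pictured one cyclic elimination in which O6 would take H4 from C4 as N3 would leave C9. Let us look at what stands in the drawing. N3 carries two methyl groups, C9 and O6, and it has a formal positive charge, with the formal negative charge on O6. C9 is a methylene group joined to C4, and C4 carries the isobutyl group and H4. On the product side H4-O6 forms, H4-C4 and C9-N3 break, and C4-C9 rises to a double bond.

The forecaster reasoned that O6 would be strongly basic, with a bare negative charge sitting on a positive nitrogen. It reasoned that hydrogen transfer to O6 should therefore be easy. The forecaster argued that the cationic nitrogen would be a good leaving group once it lost C9. The forecaster expected a cost on the other side. Passing a hydrogen around a cyclic arrangement should take energy. The saddle point should also need a strongly stretched C9-N3 bond, and H4 should be only partly transferred. The forecaster inferred a figure for the barrier from these two sides. H4 should stand between C4 and O6, closer to O6. The forecaster concluded that the transition state would be central.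

Now to the calculation, one distance at a time. Take the carbon-nitrogen bond. The path starts with C9-N3 at 1.54 Å at the reactant end of the path, and the optimised saddle point has C9-N3 at 2.07 Å at the transition state. The forecast of 2.05 Å for C9-N3 was 0.02 Å too short, which counts as a hit.

Then the hydrogen. It has two partners on the way, C4 and O6, and each gives a distance to look at. On the carbon side, the path opens with H4-C4 at 1.10 Å at the reactant end of the path, and the saddle point stands at H4-C4 at 1.36 Å at the transition state. On the oxygen side, the product end of the path has H4-O6 at 0.97 Å at the product end of the path, and the saddle point has H4-O6 at 1.26 Å at the transition state. The forecast of 1.25 Å for H4-O6 was 0.01 Å too short, which counts as a hit.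

These stretched distances bring us to the energy. Energies are given in electronic energy at ωB97M-V/def2-TZVP//B3LYP-D3(BJ)/def2-SVP in the gas phase, unless something else is named, and a barrier is counted from the reactant at its lowest located minimum. Comparing the two sides of the reaction, the calculation has a 6.4 kcal/mol reaction energy in electronic energy between the separate, relaxed molecules of the two sides at ωB97M-V/def2-TZVP//B3LYP-D3(BJ)/def2-SVP in the gas phase. The climb to the saddle point comes out as a barrier of 28.8 kcal/mol in electronic energy above the reactant at its lowest located minimum at ωB97M-V/def2-TZVP//B3LYP-D3(BJ)/def2-SVP in the gas phase. The blind forecast of 30.0 kcal/mol for the barrier in electronic energy above the reactant at its lowest located minimum at ωB97M-V/def2-TZVP//B3LYP-D3(BJ)/def2-SVP in the gas phase was 1.2 kcal/mol too high, which counts as a hit.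

What remains is the look of the transition state, and for that the distances need the company of charges and bond orders. The bond orders are of Wiberg's kind, in the IAO basis and the charges are IAO charges, at B3LYP-D3(BJ)/def2-SVP. Start with the atoms. O6 opens with -0.71 e on O6 at the reactant end of the path and then has -0.49 e on O6 at the transition state. N3 opens with 0.28 e on N3 at the reactant end of the path and then has 0.12 e on N3 at the transition state. For the migrating atom, the computed values are 0.16 e on H4 at the reactant end of the path and 0.23 e on H4 at the transition state.

Turning to the bonds themselves, the saddle point has H4-O6 with a bond order of 0.42 and H4-C4 with a bond order of 0.45. Beside them stand C9-N3 with a bond order of 0.40 and C4-C9 with a bond order of 1.38. How far has each bond come on its way? H4-O6 has covered 49% of the way to its product bond order, and H4-C4 has covered 51% of the way to its product bond order. C9-N3 has covered 55% of the way to its product bond order. Along the path H4-C4 and H4-O6 change together. H4-C4 and H4-O6 are about equally far along at the transition state, and C9-N3 and H4-C4 are about equally far along at the transition state. On average the three forming and breaking bonds stand at 52% of their change in bond order at the transition state. On the look of the saddle point, the blind forecast that the transition state would be central holds: the saddle point is central.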